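`CC(N)(N)[C:8](=[O:6])[CH2:2][OH:1]`

Which bonds at C8, O6, C2 and O1 have to be made and broken? Read them off the reaction as drawn: `CC(N)(N)[C:8](=[O:6])[CH2:2][OH:1]>>CC(N)(N)[CH:8]([OH:6])[CH:2]=[O:1]`. The bonds that change in this step: a carbon-hydrogen bond forms, a hydrogen-oxygen bond forms, a carbon-hydrogen bond breaks, a hydrogen-oxygen bond breaks, a carbon-oxygen single bond becomes a double bond and a carbon-oxygen double bond becomes a single bond; the members of its class, steps that start from one molecule, drawn from two public data sets and recomputed here, share this pattern. In the steps of one class the same bonds change and the same ones share an atom; the members have at most 10 non-hydrogen atoms.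

What are you looking at? The reactant is a single molecule with eight non-hydrogen atoms, a hydroxy ketone. C8 is the carbonyl carbon and carries O6 through a double bond. On one side of C8 stands a carbon that bears a methyl group and two amino groups. On the other side stands C2, which holds H2, one further hydrogen and the hydroxyl oxygen O1, and O1 in turn holds H1. Where does each hydrogen end up? C2-H2 breaks and C8-H2 forms, which hands H2 from one carbon to the other. O1-H1 breaks and O6-H1 forms, which hands H1 from one oxygen to the other. Two bonds form and two break, all in this one step. C2-O1 rises to a double bond, and C8-O6 drops to a single bond. At the saddle point, C8, O6, H1, O1, C2 and H2 make up a ring of six atoms. And what do you get? A hydroxy aldehyde: C2 is now an aldehyde carbon with O1 as its carbonyl oxygen, and C8 bears the former H2 and a hydroxyl group made of O6 and the former H1.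

Both barriers count from the minimum at the reactant end of the path, at B3LYP-D3(BJ)/def2-SVP in the gas phase, with geometries and harmonic frequencies of that level; in this class one molecule passes through the saddle point. Vibrations keep half a quantum each even at absolute zero: the zero-point energy; its change on the way to the saddle point goes into the barrier. This step's barrier goes from 42.3 kcal/mol in electronic energy to 38.3 kcal/mol with zero-point energy: by -4.0 kcal/mol. 76 steps of the class are counted: their median correction is -4.2 kcal/mol, and four of five run from -5.1 kcal/mol to -3.3 kcal/mol; this step's correction lies inside that range. With only the electronic barrier of a further step in hand: take off 4.2 kcal/mol, keep 0.9 kcal/mol as margin; at least four of five counted steps lay inside. Tried on this step: 42.3 kcal/mol with 4.2 kcal/mol taken off comes to 38.1 kcal/mol; the calculation gives 38.3 kcal/mol: 0.2 kcal/mol off, inside the margin.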